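How high a barrier stands between this carbon radical and its new carbon-carbon bond?

The reaction as drawn is `c1c(cc(cc1NC(N(Cc1ccccc1)C[CH2:9])=O)C)C.[CH2:4]=[CH:2]C#N>>N#C[CH:2][CH2:4][CH2:9]CN(Cc1ccccc1)C(=O)Nc1cc(cc(C)c1)C`.

The drawing shows an addition of a carbon radical to an alkene that carries an acceptor group.

Start with the substrate. A urea sits in the middle of it. One urea nitrogen carries a phenyl ring with two methyl groups, and the other carries a benzyl group and a two-carbon chain. C9 is the terminal methylene of that chain, and it is the radical carbon as drawn. In the acrylonitrile, C4 is the bare methylene end of the alkene, and C2 bears the cyano group.

Now compare the two sides. The drawings show one new bond, C9-C4, and no bond broken. C4-C2, a double bond in the acrylonitrile, turns into a single bond in the product. The radical carbon in the product is C2, next to the cyano group.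

Two questions come before any energy. How far apart are C9 and C4 at the transition state? And how much has the alkene bond stretched there?

The transition state has a C9-C4 separation of 2.30 Å at the saddle and C4-C2 at 1.35 Å at the saddle. For comparison, the alkene bond in the reactants appears as C4-C2 at 1.33 Å at the reactant end of the path. On the other side, the optimised structure has C4-C2 at 1.49 Å in the path's last minimum and C9-C4 at 1.52 Å at the product end.

So what does forming this bond cost? For the energies, gas-phase electronic energy is meant, measured from the partners' complex. The coordinates and energies were obtained with OrbMol v2, a neural network potential. The calculation gives a 4.8 kcal/mol barrier for this addition. The start is one located arrangement of the partners, in one conformer, which need not be the lowest.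

And where does the step land? For the whole step, the computed value is a reaction energy of -33.2 kcal/mol, between the two end minima. The potential was built to copy ωB97M-V in def2-TZVPD.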